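Problem. Consider the fragmentation `[H]/N=[C:7](\[C:1](C)=O)[NH2:5]>>C[CH:1]=O.N=[C:7]=[NH:5]`, in which the reactant `[H]/N=[C:7](/[NH2:5])[C:1](C)=O` gives `C[CH:1]=O` and `N=[C:7]=[NH:5]`. How high is the barrier, and how long are C1-H5, N5-H5 and C7-C1 at the transition state? The RGD1 data set reports no path followed from this saddle point at a DFT level; it assigned the saddle point to this reaction with a trained classifier. The saddle point and the energies are the set's: electronic energies at B3LYP-D3/TZVP in the gas phase, each side as the set optimised it, each molecule on its own. Ours, at B3LYP-D3(BJ)/def2-SVP on the set's geometries, are the bond orders (Wiberg, IAO basis) and the IAO charges.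

Solution. Read the drawn structures. In the reactant, C7 carries the acetyl carbon C1, the amino nitrogen N5 and an imine nitrogen. H5 sits on N5. In the products, the former H5 sits on C1, and C7 is double-bonded to both of its nitrogens. The bond C1-H5 forms. The bond N5-H5 breaks. The bond C7-C1 breaks. The reacting atoms H5, N5, C7 and C1 close a ring of four atoms at the transition state.

How high should such a barrier be? The forecaster reasoned that overlap in a small ring would be poor for a hydrogen shift onto a departing carbon. It reasoned that the acyl fragment could carry developing negative charge, and that the nitrogen lone pairs would push electron density into C7. The forecaster pictured the step as proton delivery to an emerging acyl anion, which should bring the barrier down somewhat. On the geometry, H5 was expected to sit between N5 and C1. The forecaster thought that it would stay closer to nitrogen, since it judged bonds from nitrogen to hydrogen to be intrinsically shorter.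

Now the energies. The calculation gives a 93.7 kcal/mol barrier above the reactant. On this height, the blind forecast of 75.0 kcal/mol for the barrier was 18.7 kcal/mol too low. The two sides differ by a 24.6 kcal/mol reaction energy. The back reaction has a 69.1 kcal/mol reverse barrier above the separate products.

Next, the geometry of the four-atom ring. The optimised saddle point shows C1-H5 at 1.54 Å and N5-H5 at 1.23 Å and C7-C1 at 2.24 Å at the transition state. For the new bond to carbon, the forecast of 1.45 Å for C1-H5 was 0.09 Å too short, which counts as a hit. The forecast of 1.30 Å for N5-H5 was 0.07 Å too long, which counts as a hit. How far has the carbon-carbon bond changed in bond order? C7-C1 stands at 75% of its change in bond order, and C7-C1 is further along than C1-H5 at the transition state.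

The answer: a barrier of 93.7 kcal/mol above the reactant at B3LYP-D3/TZVP; C1-H5 at 1.54 Å and N5-H5 at 1.23 Å and C7-C1 at 2.24 Å at the transition state.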